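`c1ccc([CH:3]=[N+:6]=[N-:9])cc1.COC(=O)[C:1]#[C:2]C(F)(F)F`

The ring of atoms in which the bonds change takes in C3, N6 and N9 of the diazo compound and C1 and C2 of the alkyne, five atoms at the saddle point, and the reaction as drawn is `c1ccc([CH:3]=[N+:6]=[N-:9])cc1.COC(=O)[C:1]#[C:2]C(F)(F)F>>COC(=O)[C:1]1=[C:2](C(F)(F)F)[C@H:3](c2ccccc2)[N:6]=[N:9]1`. As drawn, from left to right, this step is a 1,3-dipolar cycloaddition of a diazo compound to an alkyne.

On the left stands phenyldiazomethane, `[N-:9]=[N+:6]=[CH:3]c1ccccc1`, a chain of three atoms, C3, N6 and N9, attached to a phenyl group at C3. C3 carries that phenyl group and one hydrogen. N6, in the middle of the chain, bears the formal plus charge, and N9, at its end, bears the formal minus charge. Beside it stands the alkyne `COC(=O)[C:1]#[C:2]C(F)(F)F`. C1 carries a methyl ester group, joined through its carbonyl carbon, and C2 carries a trifluoromethyl group. Neither alkyne carbon has a hydrogen on it. The two ends of this alkyne differ, so the drawing has to say which end goes where.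

On the right stands `COC(=O)[C:1]1=[C:2](C(F)(F)F)[C@H:3](c2ccccc2)[N:6]=[N:9]1`. A synthetic chemist reads the change off by walking around the atoms. C3-C2 forms, which ties the phenyl-bearing carbon of the chain to the trifluoromethyl-bearing end of the alkyne. N9-C1 forms, which ties the end nitrogen to the ester-bearing end of the alkyne. With both ends of the chain joined to the alkyne, a ring closes. C3-N6 drops to a single bond. C2-C1, a triple bond in the alkyne, stands as a double bond in the product, and it now carries the ester group at C1 and the trifluoromethyl group at C2. The two nitrogens are drawn with a double bond between them on both sides of the arrow, and the product is drawn with no formal charges. C3 ends up with four single bonds, to the phenyl group, the hydrogen, C2 and N6, and it is drawn as a stereocentre. No atom leaves: the nitrogens of the diazo group stay in the product, and every atom of both reactants is found again on the right.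

A bond's progress is the share made of its change in Wiberg bond order from end to end of the path; the energies, electronic, in the gas phase, at B3LYP-D3(BJ)/def2-SVP, count from the complex of the two partners. This step's barrier is 11.4 kcal/mol and its reaction energy -44.2 kcal/mol. The saddle point has C3-C2 at 2.18 Å (bond order 0.32) and N9-C1 at 2.43 Å (bond order 0.20). The 233 steps of its class, computed alike, have a median of 27% for how far the two forming bonds have come at the saddle point, and eight of ten lie between 23% and 30%; here it is 25% on the mean: this step lies inside that span. These steps split at their median reaction energy, -44.0 kcal/mol: the more downhill half has its saddle points at a median of 25%, the other half at 28%: in this class the bonds have come less far at the saddle points of the more downhill steps; this step is of the more downhill half. Three classes, computed alike and ordered by their median reaction energies, each with that median and, behind it, the median of how far the bonds have come at its saddle points: this step's own class, 233 steps: -44.0 kcal/mol, 27%; 54 steps of the kind a ring closure of an alpha-diazoimine to a 1,2,3-triazole: -22.4 kcal/mol, 20%; 32 steps of the kind a [2+2] cycloreversion of a cyclobutanone to a ketene and an alkene: +22.7 kcal/mol, 52%. On a next step of this step's class allow for 4 points to either side of the class's median: eight of ten or more of its steps lie within that; less far the more downhill that next step is. For steps of this kind the more reliable ωB97M-V/def2-TZVP puts the reaction energy about 5 kcal/mol lower than B3LYP-D3(BJ)/def2-SVP does, which would make it about -49 kcal/mol for this step. At ωB97M-V/def2-TZVP the median reaction energy for this step's class would be about -49 kcal/mol in place of -44.0 kcal/mol.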